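The question is which bonds differ between the two sides of `O=[C:3]=[C:7](C1CCC1)/[CH:9]=[CH:2]\[CH:5]=[CH2:6]>>O=[C:3]1[CH2:6][CH:5]=[CH:2][CH:9]=[C:7]1C1CCC1` and what sits at the two atoms that become bonded. C3 is the central carbon of the ketene: it carries the oxygen through a double bond and has C7 as its one carbon neighbour. C7 bears a cyclobutyl group and the chain that starts at C9. At the far end of that chain stands C6, a methylene end with C5 as its one carbon neighbour. As drawn, from left to right, this step is a six-electron ring closure of a dienylketene to a cyclohexa-2,4-dienone. On the left side the reacting chain is open: besides the two double bonds of the ketene unit, it has double bonds at C9-C2 and C5-C6. The right side is a cyclic ketone with a six-membered carbon ring. C3-C6 is the one new bond, and it closes that ring. C3-C7 drops to a single bond, C7-C9 rises to a double bond, C9-C2 drops to a single bond, C2-C5 rises to a double bond, and C5-C6 drops to a single bond. On the product side, C3 is a ring carbonyl carbon between C6 and C7, and the cyclobutyl group stands on the ring carbon C7.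

Both levels are run on one set of geometries, from B3LYP-D3(BJ)/def2-SVP; each reaction energy is taken between the reactant and the product, each at its lowest located minimum; the comparison is of electronic energies in the gas phase. This step's reaction energy is -28.7 kcal/mol at M06-2X/def2-TZVP and -30.9 kcal/mol at ωB97M-V/def2-TZVP; that is a shift of -2.2 kcal/mol. Over 127 counted steps of this class, the shift has its median at -2.3 kcal/mol; -3.1 kcal/mol to -1.8 kcal/mol holds eight of ten; this step is among those counted and lies inside that span. As to a further step of the class, the estimate of the reaction energy at ωB97M-V/def2-TZVP is the value at M06-2X/def2-TZVP less 2.3 kcal/mol, give or take 0.8 kcal/mol, that span's farthest reach from its median; the margin is on the shift between the two levels alone, not on how accurate either level is. Worked on this step, -28.7 kcal/mol less 2.3 kcal/mol makes -31.0 kcal/mol, where ωB97M-V/def2-TZVP gives -30.9 kcal/mol; the two values lie 0.1 kcal/mol apart, inside the margin.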